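Study notes, this addition as drawn: `FC(F)(F)[C:1]#[CH:3].C[S:7][OH:5]>>C[S@@:7]([C:1](C(F)(F)F)=[CH2:3])=[O:5]`.

C3-H5 and C1-S7 are the bonds to make and O5-H5 is the bond to break: in the same step H5 goes from O5 over to C3 and S7 attaches to C1. One molecule is a terminal alkyne, its triple bond running between C1 and C3. C3 is the end carbon and carries one hydrogen; C1 is the inner carbon and carries a trifluoromethyl group. The other molecule is methanesulfenic acid: S7 bears a methyl group and a single bond to O5, and O5 bears H5. What is new in the product, a vinyl sulfoxide: the triple bond is now a double bond, C3 is a methylene end holding the former H5, C1 holds S7, and S7 has a double bond to O5.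

This reaction's class has a card (the numbers of one class's reactions, counted together), which rests on 38 reactions of our own computing; each is, as drawn, a syn addition of a sulfenic acid to an alkyne over five centres, giving the vinyl sulfoxide; they all pair ethyne or a terminal alkyne with methanesulfenic acid or another sulfenic acid; each holds 5 to 9 non-hydrogen atoms in all. Among the card's reactions the group on the triple bond and the group on the sulfur of a sulfenic acid change. A barrier counts from the separated molecules; all energies are electronic, at ωB97M-V/def2-TZVP//B3LYP-D3(BJ)/def2-SVP in the gas phase. On the card the middle eight tenths of the barriers run from 8.6 kcal/mol to 15.7 kcal/mol, around a median of 13.2 kcal/mol. On its own members, one left out at a time, the card's estimate errs by 1.9 kcal/mol on the mean and stays within two kcal/mol for 61% of them. The card's estimate for this reaction, made without it, comes to 13.2 kcal/mol. This reaction's calculated barrier is 7.6 kcal/mol. This barrier lies under the lower end of the span in which eight of ten of the card's barriers lie. By 5.6 kcal/mol the estimate is too high: a miss larger than the card's mean error, 1.9 kcal/mol. At the saddle point, eight of ten of the card's reactions show C3-H5 at 1.43 Å to 1.59 Å; estimate 1.45 Å, calculation 1.58 Å; eight of ten of the card's reactions show C1-S7 at 2.32 Å to 2.42 Å; estimate 2.38 Å, calculation 2.32 Å; eight of ten of the card's reactions show O5-H5 at 1.08 Å to 1.17 Å; estimate 1.16 Å, calculation 1.08 Å.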